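The reaction as drawn is `c1(ccccc1)C[N:3](CCCOc1cc2c(CCC(N2)=O)cc1)CC#C.[CH2:4](C=C)[Br:9]>>C#CC[N@+:3](CCCOc1ccc2c(c1)NC(=O)CC2)(Cc1ccccc1)[CH2:4]C=C.[Br-:9]`. In the substrate, N3 bears three carbon groups: a benzyl group, a propargyl group and a three-carbon chain that ends at an aryl ether oxygen. That oxygen sits on a benzene ring fused to a six-membered lactam. In the allyl bromide, C4 is a methylene carbon that carries Br9 and a vinyl group. N3-C4 forms and C4-Br9 breaks. In the product, N3 bears four different carbon groups and a formal positive charge, and Br9 is a bromide ion with a formal negative charge.

The change drawn is an SN2 attack on an alkyl halide by a tertiary amine.

How high is the barrier at this saddle point? In which kind of energy is it quoted, and from which zero is it counted?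

In this text, counting starts at the isolated molecules, with gas-phase electronic energy, unless said otherwise. Energies and structures stem from OrbMol v2, a neural network potential.

In these terms, this step has a barrier of 21.2 kcal/mol, in electronic energy, above the isolated molecules. Electronic energy is the bare quantity, and the next kind of energy to consider is free energy. In the treatment of low modes after Grimme, the entropy of each vibration lies between that of a harmonic oscillator and that of a free rotor, closer to the rotor the softer the vibration, while zero-point energy and enthalpy stay harmonic. With this treatment, on the scale of free energy (298 K and 1 atm, Grimme's treatment of low modes), the barrier counted from the separated molecules is 16.1 kcal/mol above its value in electronic energy. The step then has a barrier of 37.3 kcal/mol, in free energy, above the separated molecules. One initial conformer stands behind the barrier.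

From where else can the count begin? Two partners offer a second zero beside the separated molecules, namely the pair as they lie against each other. For the two zeros, counting from the two partners' complex instead of the isolated molecules puts 10.3 kcal/mol on the electronic barrier. The saddle point of this step carries a barrier of 31.5 kcal/mol, in electronic energy, above the partners' complex. The corresponding figure in free energy is a barrier of 32.7 kcal/mol, in free energy, above the two partners' complex. The potential approximates ωB97M-V/def2-TZVPD.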